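Notes for later, on one step. Start at the reactant end of the path, where no bond has changed yet and the two molecules are still unjoined. The reaction as drawn: `C[c:5]1[n:4][n:1][cH:3][n:11][n:6]1.C[CH:2]=[CH2:10]>>C[C@:5]12[N:4]=[N:1][C@H:3]([N:11]=[N:6]1)[CH2:10][C@@H:2]2C`.

The step drawn here, read from left to right, is a Diels-Alder reaction of an azine with an alkene.

Take the azine `C[c:5]1[n:4][n:1][cH:3][n:11][n:6]1`. It is a six-membered ring of two carbons and four nitrogens. Going round it: C5, N4, N1, C3, N11, N6, and back to C5. So the two ring carbons are separated by a pair of nitrogens on each side, N4 and N1 on one side, N11 and N6 on the other. C5 carries a methyl group and C3 carries a hydrogen. The four nitrogens carry nothing beyond their ring neighbours.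

The alkene `[CH2:10]=[CH:2]C` is propene. C2 carries a methyl group and a hydrogen, and C10 is the methylene end. Both molecules are thus substituted at one reacting carbon and unsubstituted at the other, and the drawing decides how they pair up: C5-C2 forms, joining the two methyl-bearing carbons, and C3-C10 forms, joining the ring carbon that bears hydrogen to the methylene end. Those are the two new bonds. No bond is drawn as breaking, and nothing leaves: every atom of both molecules ends up in the one product.

The product is `C[C@H:2]1[CH2:10][C@H:3]2[N:11]=[N:6][C@:5]1(C)[N:4]=[N:1]2`. C5 and C3 are now bridgeheads, linked by three bridges of two atoms each: N4 and N1, N6 and N11, C2 and C10. C5 has four neighbours: its methyl group, N4, N6 and C2. C3 has its hydrogen, N1, N11 and C10. C2 keeps its methyl group and its hydrogen, and C10 keeps its two hydrogens.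

The remaining bonds of the reacting atoms get rewritten as well. C2-C10 drops to a single bond. In the old ring, C5-N4 drops to a single bond, as does C5-N6, and the same goes for N1-C3 and N11-C3. N4-N1 rises to a double bond, and N6-N11 rises to a double bond. Each of the two bridges of nitrogen is therefore drawn as a nitrogen-nitrogen double bond between the bridgeheads.

At B3LYP-D3(BJ)/def2-SVP in the gas phase: electronic energies, counted from the complex of the two partners; a bond's progress is the share made of its change in Wiberg bond order between the path's two ends. The step has a barrier of 15.7 kcal/mol and a reaction energy of -16.6 kcal/mol. The saddle point in numbers: C5-C2 2.25 Å (bond order 0.32) and C3-C10 2.07 Å (bond order 0.41). The 422 steps of its class, computed alike, have a median of 42% for how far the two forming bonds have come at the saddle point, and eight of ten lie between 39% and 45%; here it is 39% on the mean: this step lies at the lower edge of that span, within a point of its end. Of these steps the half with a reaction energy of -5.7 kcal/mol or under has its saddle points at a median of 41%, the other half at 44%: in this class the bonds have come less far at the saddle points of the more downhill steps; this step is of the more downhill half. Three classes, computed alike and ordered by their median reaction energies, each with that median and, behind it, the median of how far the bonds have come at its saddle points: a [4+2] cycloaddition of an alpha-oxoketene with an alkyne to a 4H-pyran-4-one, 292 steps: -58.4 kcal/mol, 24%; a concerted [3,3] rearrangement of an O-allylic thiono compound to the S-allylic thiolo compound, 205 steps: -11.7 kcal/mol, 42%; this step's class, 422 steps: -5.7 kcal/mol, 42%. On a next step of this step's class allow for 3 points to either side of the class's median: eight of ten or more of its steps lie within that; less far the more downhill that next step is. At the more reliable ωB97M-V/def2-TZVP the median reaction energy for this step's class would be about -12 kcal/mol in place of -5.7 kcal/mol.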